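The reacting atoms and the groups next to them can be read off the drawing `C[BH-:4](C)[O+:1]=[CH:2]Cc1ccoc1>>C[B:4](C)[O:1][CH2:2]Cc1ccoc1`. As drawn, from left to right, this step is a hydride shift from boron to carbon in the Lewis adduct of a borane and a carbonyl compound.

In `C[BH-:4](C)[O+:1]=[CH:2]Cc1ccoc1`, B4 bears two methyl groups and the hydrogen H4, and its fourth bond runs to O1. B4 carries a formal negative charge. O1 carries a formal positive charge and is double-bonded to C2. C2 bears one hydrogen of its own and a methylene group. That methylene group links C2 to a furan ring, a five-membered ring with one oxygen atom, at a ring carbon that is not bonded to the ring oxygen.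

The product, `C[B:4](C)[O:1][CH2:2]Cc1ccoc1`, is a neutral borinic ester, with no formal charge on B4 or O1. B4 here has three substituents, the two methyl groups and O1, where the reactant has four. O1 is bonded to B4 and to C2 by single bonds. C2 bears two hydrogens, the former H4 and the one drawn on it in the reactant, beside the methylene group and O1.

H4 passes from B4 to C2: H4-C2 is the new bond on the product side, and B4-H4 is gone. C2-O1 drops to a single bond.

Both levels are run on one set of geometries, from B3LYP-D3(BJ)/def2-SVP; the energies are electronic, in the gas phase; by reaction energy is meant the difference between the reactant and the product, each at its lowest located minimum. The reaction energy of this step is -50.0 kcal/mol at M06-2X/def2-TZVP, -47.9 kcal/mol at ωB97M-V/def2-TZVP; that is a shift of +2.1 kcal/mol. In this class, with 253 steps counted, the shift has a median of +2.2 kcal/mol, eight of ten from +1.8 kcal/mol to +2.6 kcal/mol; this step, one of those counted, lies inside that span. With a further step of this class in hand, the estimate of the reaction energy at ωB97M-V/def2-TZVP is the value at M06-2X/def2-TZVP plus 2.2 kcal/mol, allowing 0.4 kcal/mol, that span's farthest reach from its median; the margin is on the shift between the two levels alone, not on how accurate either level is. On this step: -50.0 kcal/mol plus 2.2 kcal/mol gives -47.8 kcal/mol, against -47.9 kcal/mol at ωB97M-V/def2-TZVP; the difference, 0.1 kcal/mol, is inside the margin.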